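`COC(=O)c1ccc([C:4]2=[CH:3][O:1][C:7]2(C)C)cc1>>COC(=O)c1ccc([C:4]([CH:3]=[O:1])=[C:7](C)C)cc1`

`CCOC(=O)[C:4]1=[CH:3][O:1][C:7]1(C)C>>CCOC(=O)[C:4]([CH:3]=[O:1])=[C:7](C)C`

The two reactions shown share their class: either one, taken from left to right as drawn, is a four-electron ring opening of a 2H-oxete.

The 4-(methoxycarbonyl)phenyl member and the ethoxycarbonyl member start from the same four-membered ring, and I read them as one job at the bench drawing. On each left-hand side the ring is made of O1, C3, C4 and C7, with a double bond between C3 and C4, a hydrogen on C3 and two methyl groups on C7. On each right-hand side that ring is gone and an aldehyde stands in its place: C3 is the aldehyde carbon, O1 is its oxygen, and C3 hangs on C4 as a branch of an open alkene.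

The bond changes are the same in both members. O1-C7 breaks, and that opens the ring. O1-C3 rises to a double bond. C4-C7 rises to a double bond. C3-C4 drops to a single bond.

The one group that changes from member to member is the group on C4. In the ethoxycarbonyl member it is the ester itself, with its carbonyl carbon bonded straight to C4. In the 4-(methoxycarbonyl)phenyl member a benzene ring is bonded to C4 through one ring carbon, and the ester stands on the ring carbon opposite that one. On both sides of each reaction the group sits directly on C4, an atom whose bonds change.

Lower means further towards the negative; at 1.0 kcal/mol or less apart, two reaction energies are too close to call; neither the kind of energy nor the medium changes: each number is an electronic reaction energy in the gas phase; reactants and products keep the structures optimised at B3LYP-D3(BJ)/def2-SVP, at whichever level their energy is computed; right-hand side less left-hand side, taken between the reactant and the product, each at its lowest located minimum: that is either member's reaction energy.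

At M06-2X/def2-TZVP the 4-(methoxycarbonyl)phenyl member shows a reaction energy of -15.8 kcal/mol, the ethoxycarbonyl member one of -15.4 kcal/mol: a difference of 0.4 kcal/mol, too close to call.

Taken at ωB97M-V/def2-TZVP, the reaction energy is -16.0 kcal/mol in the 4-(methoxycarbonyl)phenyl member's case and -14.8 kcal/mol in the ethoxycarbonyl member's: the 4-(methoxycarbonyl)phenyl member is lower in reaction energy by 1.2 kcal/mol.

The ethoxycarbonyl member's reaction energy less the 4-(methoxycarbonyl)phenyl member's equals the energy of an exchange on paper, in which the ethoxycarbonyl member's reaction runs forwards and the 4-(methoxycarbonyl)phenyl member's backwards.

As the level changes, the 4-(methoxycarbonyl)phenyl member's reaction energy shifts by -0.2 kcal/mol, the ethoxycarbonyl member's by +0.6 kcal/mol; the difference reads +0.4 kcal/mol at M06-2X/def2-TZVP and +1.2 kcal/mol at ωB97M-V/def2-TZVP and so changes by 0.8 kcal/mol.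

Within the class (368 counted pairs from 264 reactions), 0.4 kcal/mol is the median size of a difference's change, 0.3 kcal/mol that of a reaction energy's shift; in eight pairs out of ten the change is 0.8 kcal/mol or less; a lower member can be named at M06-2X/def2-TZVP in 296 pairs: at ωB97M-V/def2-TZVP the same member is lower in 280, the other in none, and the call is too close in 16; this pair was itself counted.

For a pair of the class that was not counted, take the difference as it stands at M06-2X/def2-TZVP and use that value at ωB97M-V/def2-TZVP: eight pairs out of ten stay within 0.8 kcal/mol; of the 296 ranked pairs the ranking survives in 280; here the difference is no steadier than a single reaction energy, whose median shift is 0.3 kcal/mol against 0.4 kcal/mol; agreement between the two settings is counted; the accuracy of either level is a separate matter.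

Carried over unchanged, this pair's difference would be off by 0.8 kcal/mol, within the 0.8 kcal/mol allowed; the call is too close at M06-2X/def2-TZVP; at ωB97M-V/def2-TZVP the lower reaction energy belongs to the 4-(methoxycarbonyl)phenyl member.

How often such an estimate holds was counted on some computed cases of the class; for further cases it may hold less often.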